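A: Start with the ring in `C[C@H:5]1[CH:7]=[C:1](c2ccccc2)[CH2:4][O:9][C:6]1=O`, which has six atoms as drawn. C5 bears a methyl group and a hydrogen, and it is the only stereocentre. It is bonded to the carbonyl carbon C6 on one side and to C7 on the other. C7 carries a hydrogen and is double-bonded to C1, which bears the phenyl group. C4 is a methylene carbon between C1 and the ring oxygen O9, and O9 is bonded to C6.

B: And `C[C@@H]1C=C(c2ccccc2)COC1=O`?

A: The same atoms in the same order, drawn with the opposite configuration at C5.

B: Which bonds change?

A: The Z-alkene path is written `C[C@H:5]1[CH:7]=[C:1](c2ccccc2)[CH2:4][O:9][C:6]1=O>>C/[CH:5]=[CH:7]\[C:1](c1ccccc1)=[CH2:4].O=[C:6]=[O:9]`, and the E-alkene path is written `C[C@@H:5]1[CH:7]=[C:1](c2ccccc2)[CH2:4][O:9][C:6]1=O>>C/[CH:5]=[CH:7]/[C:1](c1ccccc1)=[CH2:4].O=[C:6]=[O:9]`. The two reactants as drawn are mirror images, and either enantiomer can take either path. On each, C5-C6 breaks and C4-O9 breaks. C5-C7 rises to a double bond, C1-C4 rises to a double bond, and C7-C1 drops to a single bond. O9-C6 rises to a double bond, and C6 leaves with its two oxygens as carbon dioxide. The Z-alkene path ends in `C=C(/C=C\C)c1ccccc1` and the E-alkene path in `C=C(/C=C/C)c1ccccc1`.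

B: The same bonds on both paths, then, and the paths part by name. What would one expect from the structures alone?

A: The forecaster pictured the new diene in a cisoid shape as it forms. It reasoned that the methyl on C5 would end up on the outside of the diene on the E-alkene path. It expected that on the Z-alkene path the methyl would turn inward toward C1 and, mistakenly, toward its phenyl group, which lies on the outside of the cisoid diene. The forecaster therefore wrongly judged that this inward methyl would sit close to the phenyl group, when in that shape it lies near the C4 methylene instead. The forecaster thought that the electronic part of the two barriers would be nearly identical. It reasoned that any difference would be concentrated on C5. The forecaster expected that the E-alkene path would have the lower barrier. It also guessed a size for the gap between the two.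

Unless something else is named, an energy here is an electronic energy at ωB97M-V/def2-TZVP on geometries from B3LYP-D3(BJ)/def2-SVP in the gas phase, and a barrier is counted from the reactant at its lowest located minimum. On the order of the two paths, the blind forecast that the E-alkene path would have the lower barrier holds: the barrier in electronic energy above the reactant at its lowest located minimum at ωB97M-V/def2-TZVP//B3LYP-D3(BJ)/def2-SVP in the gas phase on the Z-alkene path, 52.1 kcal/mol, is higher than that on the E-alkene path, 45.3 kcal/mol.

B: And the size of the gap?

A: The blind forecast of 3.5 kcal/mol for the gap by which the E-alkene path would lie below the other, both barriers taken in electronic energy above the reactant at its lowest located minimum at ωB97M-V/def2-TZVP//B3LYP-D3(BJ)/def2-SVP in the gas phase, came out 3.3 kcal/mol too small.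

B: Where does that leave the two paths?

A: The E-alkene path is favoured over the Z-alkene path, of the paths computed, and the barrier in electronic energy above the reactant at its lowest located minimum at ωB97M-V/def2-TZVP//B3LYP-D3(BJ)/def2-SVP in the gas phase of the E-alkene path lies 6.8 kcal/mol below that of the Z-alkene path.

B: Now the transition states, and the bonds in them.

A: By bond order is meant the Wiberg bond order in the IAO basis, by charge the IAO charge, at B3LYP-D3(BJ)/def2-SVP. As for their place along each path, the transition state is central in both paths.

B: Take the two breaking bonds, C4-O9 and C5-C6, on each path.

A: At the Z-alkene transition state, C4-O9 is further along than C5-C6. On the other path, C4-O9 is further along than C5-C6 at the E-alkene transition state.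

B: Do the two transition states part on bond progress or on the charges of the reacting atoms?

A: Set side by side, the two paths are about the same in the mean share of their change in bond order that the two breaking bonds have made, the charge on C5, the charge on C4, the charge on O9, the charge on C6 and the synchronicity, all at the transition state.

B: What does the method used for the geometries give for the two barriers?

A: The barrier in electronic energy above the reactant at its lowest located minimum at B3LYP-D3(BJ)/def2-SVP in the gas phase on the Z-alkene path, 46.5 kcal/mol, is higher than that on the E-alkene path, 39.8 kcal/mol.

B: And the energy between the two sides of each reaction?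

A: The reaction energy in electronic energy between the separate, relaxed molecules of the two sides at ωB97M-V/def2-TZVP//B3LYP-D3(BJ)/def2-SVP in the gas phase on the Z-alkene path, 3.3 kcal/mol, is higher than that on the E-alkene path, 1.1 kcal/mol.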